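In `FC(F)[CH2:6][OH:7]` the carbon C6 carries the hydroxyl oxygen O7, and the neighbouring carbon bears two fluorines. In `COC(=O)OC[CH:8]=[O:1]` the aldehyde carbon C8 is double-bonded to O1, and the neighbouring methylene carbon is tied through oxygen to a methyl carbonate group. The products as drawn are `FC(F)[CH:6]=[O:7]` and `COC(=O)OC[CH2:8][OH:1]`. The step drawn here, read from left to right, is an uncatalysed transfer of two hydrogens from an alcohol to a carbonyl group. As drawn, H6-C6 breaks and O7-H7 breaks. H6-C8 forms and H7-O1 forms. C6-O7 rises to a double bond, and C8-O1 drops to a single bond.

The forecaster reasoned that the two fluorines would make C6 a poorer hydride donor and raise the barrier. The carbonate oxygen should make the aldehyde carbon somewhat more electrophilic and lower the barrier a little. The forecaster concluded that the penalty at C6 would dominate. A barrier above that of unsubstituted partners was therefore expected. For the reaction energy, the forecaster argued that the two fluorines would destabilize the new carbonyl group. The carbonate group should have only a mild effect on the aldehyde that carries it. The forecaster inferred that oxidizing the fluorinated alcohol would cost more than reducing the aldehyde returned. The step should therefore end modestly uphill.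

Unless the sentence names something else, read every energy as electronic energy at ωB97M-V/def2-TZVP on geometries from B3LYP-D3(BJ)/def2-SVP in the gas phase and every barrier as measured from the separated molecules. The calculation places the saddle point at a barrier of 30.1 kcal/mol above the separated molecules, in electronic energy at ωB97M-V/def2-TZVP//B3LYP-D3(BJ)/def2-SVP in the gas phase. As for the height of the saddle point, the blind forecast of 38.0 kcal/mol for the barrier in electronic energy above the separated molecules at ωB97M-V/def2-TZVP//B3LYP-D3(BJ)/def2-SVP in the gas phase lies 7.9 kcal/mol over the calculated value.

The choice of level enters next: on the geometries optimised at B3LYP-D3(BJ)/def2-SVP, the saddle point's and those of the minima on both sides, the barrier in electronic energy above the separated molecules in the gas phase comes to 19.9 kcal/mol at B3LYP-D3(BJ)/def2-SVP, 23.0 kcal/mol at B3LYP-D3(BJ)/6-31G(d), 26.5 kcal/mol at M06-2X/6-31G(d), 29.2 kcal/mol at ωB97X-D/6-311+G(d,p) and 30.1 kcal/mol at ωB97M-V/def2-TZVP. Taken against the level of the geometries, from B3LYP-D3(BJ)/def2-SVP to B3LYP-D3(BJ)/6-31G(d)//B3LYP-D3(BJ)/def2-SVP the barrier, counted from the separated molecules, rises by 3.1 kcal/mol; both barriers are in electronic energy in the gas phase. The second comparison starts from the same point: from B3LYP-D3(BJ)/def2-SVP to M06-2X/6-31G(d)//B3LYP-D3(BJ)/def2-SVP the barrier, counted from the separated molecules, rises by 6.6 kcal/mol; both barriers are in electronic energy in the gas phase. The third has that starting point too: from B3LYP-D3(BJ)/def2-SVP to ωB97X-D/6-311+G(d,p)//B3LYP-D3(BJ)/def2-SVP the barrier, counted from the separated molecules, rises by 9.3 kcal/mol; both barriers are in electronic energy in the gas phase.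

The continuum media come last: the barrier, counted from the separated molecules, rises by 4.5 kcal/mol on the way from the gas phase into a conductor-like polarizable continuum model of acetonitrile, at B3LYP-D3(BJ)/def2-SVP, in electronic energy, and the barrier, counted from the separated molecules, rises by 3.7 kcal/mol on the way from the gas phase into the SMD (solvation model based on density) continuum model of acetonitrile, at B3LYP-D3(BJ)/def2-SVP, in electronic energy. For the second solvent, the barrier, counted from the separated molecules, rises by 2.5 kcal/mol on the way from the gas phase into a conductor-like polarizable continuum model of toluene, at B3LYP-D3(BJ)/def2-SVP, in electronic energy, and the barrier, counted from the separated molecules, rises by 1.9 kcal/mol on the way from the gas phase into the SMD (solvation model based on density) continuum model of toluene, at B3LYP-D3(BJ)/def2-SVP, in electronic energy.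

There remains where the step leads. The path has a reaction energy of 7.4 kcal/mol between the minima at the two ends of the path, in electronic energy at ωB97M-V/def2-TZVP//B3LYP-D3(BJ)/def2-SVP in the gas phase. The geometry's own level gives a reaction energy of 7.5 kcal/mol between the minima at the two ends of the path, in electronic energy at B3LYP-D3(BJ)/def2-SVP in the gas phase. The step also has a reaction energy of 4.4 kcal/mol between the separate, relaxed molecules of the two sides, in electronic energy at ωB97M-V/def2-TZVP//B3LYP-D3(BJ)/def2-SVP in the gas phase. The blind forecast of 4.0 kcal/mol for the reaction energy in electronic energy between the separate, relaxed molecules of the two sides at ωB97M-V/def2-TZVP//B3LYP-D3(BJ)/def2-SVP in the gas phase lies 0.4 kcal/mol under the calculated value and counts as a hit.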